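`O[C@H]1c2ccccc2[C:1](=[O:5])[C@@H]1c1ccccc1.[RuH:3]1<-2<-3<-4<-5<-6(<-[NH:4](CC[O]1)C)<-[c]1([cH]2[c]6(C)[cH]5[c]4(C)[cH]13)C`

A: Our organic partner is a ketone, with C1 double-bonded to O5, in a ring fused to a benzene ring; that ring also carries a hydroxyl group and a phenyl group. Where is it bound?

B: Here is the step. `O[C@H]1c2ccccc2[C:1](=[O:5])[C@@H]1c1ccccc1.[RuH:3]1<-2<-3<-4<-5<-6(<-[NH:4](CC[O]1)C)<-[c]1([cH]2[c]6(C)[cH]5[c]4(C)[cH]13)C>>O[C@H]1c2ccccc2[C@H:1]([OH:5])C1c1ccccc1.[Ru:3]<-1<-2<-3<-4<-56(<-[c]7([cH]5[c]4(C)[cH]3[c]2(C)[cH]71)C)[N:4](CC[O]6)C`. At the start and at the end the two molecules form one complex. OrbMol v2 (a neural network potential) supplied both geometries and energies.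

A: How do I read the metal in that drawing?

B: An arrow shows a ligand atom that lends electrons to the metal, and neighbouring carbons with arrows are held side-on as one unit. At the start Ru3 bears mesitylene and an amino alkoxide. Ru3 also holds H3, and the amine nitrogen N4 of the arm holds a methyl group and H4.

A: And what does the step do with those two hydrogens?

B: In kind, the step is a transfer of two hydrogens, one from ruthenium and one from nitrogen, to a carbonyl group. By the drawing, C1-H3 and O5-H4 form, and Ru3-H3 and N4-H4 break.

A: The forecaster was given the structures, the type of step, the method and a remark on the start, but no number. The forecaster read the start as a saturated metal hydride with an acidic proton on N4, and it expected O5 to be held by H4 in a pre-complex. It reasoned that H3 would reach the electrophilic carbon C1 first, with H4 lagging and completing the transfer as O5 gained charge. It judged that the electron-rich mesitylene ring and the anionic alkoxide arm made the hydride strongly donating, which argued for a low barrier. It weighed against this the aryl ring conjugated with C1 and some crowding from the phenyl-bearing carbon, and it set the ring hydroxyl aside as having little effect. It expected the end to lie slightly uphill, reasoning that the lost aryl conjugation and the metal's lost saturated count would be largely repaid by the new bonds and by a strong hydrogen bond from the alcohol. It concluded that the saddle point would be fairly central, with hydride transfer well advanced.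

A: What did the calculation find at the saddle point?

B: The hydride still bridges metal and carbon at the saddle point, nearer to carbon, while the proton is on the move. C1-H3 is 1.22 Å in the transition structure, and Ru3-H3 reads 1.94 Å at the transition state. O5-H4 comes to 1.42 Å in the transition structure, and at the saddle point N4-H4 comes to 1.12 Å. The angle Ru3-H3-C1 is 150° in the transition state, and the angle N4-H4-O5 measures 171° at the transition state. O5-C1 reads 1.32 Å in the transition state, and Ru3-N4 is 2.12 Å in the transition state. For C1-H3 at the transition state the guess stood at 1.55 Å, 0.33 Å too long. On Ru3-H3 in the transition structure the forecaster said 1.73 Å, which is 0.21 Å too short. Bond lengths at the start and the end are left out, as too few were checked.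

A: And the energies?

B: OrbMol v2 approximates ωB97M-V/def2-TZVPD; a small network trained at that level on like steps corrected its electronic energies. Here is the scale for them. The measure is gas-phase electronic energy, from the starting form. The computation yields a climb of 16.0 kcal/mol to the saddle point. The barrier counts from one arrangement and conformer of the partners, and a lower one is not ruled out. The guess of 8.0 kcal/mol for the barrier turned out 8.0 kcal/mol too low. The step ends 5.4 kcal/mol above its start, which leaves a return barrier of 10.6 kcal/mol. On the end minus the start the forecaster said 2.0 kcal/mol, which is 3.4 kcal/mol too low. The electronic energies hold no zero-point energy, and a hydrogen moves in this step.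

A: What stays open about the path?

B: The path runs through to the alcohol, and it is less sure that no ion pair, with the hydride alone moved, lies on the way behind a saddle point of its own. This is a single step of the cycle, from a complex taken as formed.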